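`C1[CH:7]=[CH:8][CH:5]=[CH:3]1.NC(=O)[CH:1]=[CH2:9]`

The bonds that change lie in a ring of six reacting atoms at the saddle point: C1, C3, C5, C8, C7 and C9. Four of them, C3, C5, C8 and C7, belong to the diene `C1=CCC=C1`, held s-cis by its five-membered ring; the other two, C1 and C9, are the alkene carbons of the amide `[CH2:9]=[CH:1]C(N)=O`, with the carboxamide group on C1. With labels the step is `C1[CH:7]=[CH:8][CH:5]=[CH:3]1.NC(=O)[CH:1]=[CH2:9]>>NC(=O)[C@H:1]1[C@H:3]2C[C@H:7]([CH:8]=[CH:5]2)[CH2:9]1`. Two bonds form, C7-C9 and C3-C1. Within the diene, C7-C8 drops to a single bond and C5-C3 drops to a single bond, while C8-C5 rises to a double bond. In the amide, C9-C1 drops to a single bond. The product `NC(=O)[C@@H]1C[C@H]2C=C[C@@H]1C2` is a bicyclic amide, and the saddle point treated here is the exo one.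

The saddle point and the minima on both sides were optimised at B3LYP-D3(BJ)/def2-SVP in the gas phase; every other level enters as a single point on those geometries. Two questions are then open. How high is the barrier of this step? By how much does that number differ among the levels applied to this saddle point?

As a convention, energies are given in electronic energy at B3LYP-D3(BJ)/def2-SVP in the gas phase, unless something else is named, and a barrier is counted from the separated molecules.

The shifts come before the barriers themselves, and the levels are taken one after another by name. With the basis set changed, set against B3LYP-D3(BJ)/def2-SVP, B3LYP-D3(BJ)/def2-TZVP//B3LYP-D3(BJ)/def2-SVP raises the barrier, counted from the separated molecules, by 4.1 kcal/mol, both in electronic energy in the gas phase. For the next level, set against B3LYP-D3(BJ)/def2-SVP, M06-2X/def2-TZVP//B3LYP-D3(BJ)/def2-SVP raises the barrier, counted from the separated molecules, by 5.1 kcal/mol, both in electronic energy in the gas phase. On the basis set of the geometry, set against B3LYP-D3(BJ)/def2-SVP, PBE0-D3(BJ)/def2-SVP//B3LYP-D3(BJ)/def2-SVP lowers the barrier, counted from the separated molecules, by 2.8 kcal/mol, both in electronic energy in the gas phase. For the remaining level, set against B3LYP-D3(BJ)/def2-SVP, ωB97X-D/def2-TZVP//B3LYP-D3(BJ)/def2-SVP raises the barrier, counted from the separated molecules, by 7.6 kcal/mol, both in electronic energy in the gas phase. These four statements concern this one exo saddle point and these levels only; which of the levels stands closest to the true barrier is a question that the calculations leave open.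

As for the barriers themselves, on the geometries optimised at B3LYP-D3(BJ)/def2-SVP, the saddle point's and those of the minima on both sides, the barrier in electronic energy above the separated molecules in the gas phase comes to 7.4 kcal/mol at B3LYP-D3(BJ)/def2-SVP, 11.5 kcal/mol at B3LYP-D3(BJ)/def2-TZVP, 12.4 kcal/mol at M06-2X/def2-TZVP, 4.6 kcal/mol at PBE0-D3(BJ)/def2-SVP and 15.0 kcal/mol at ωB97X-D/def2-TZVP.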